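Chlorine and two furan rings are the groups that stand on or next to the reacting atoms of this reaction: `Cl[C:9]1=[CH:4]C[CH:1]=[CH:7]1.c1coc([C:5](c2ccco2)=[S:2])c1>>Cl[C:9]1=[CH:7][C@H:1]2C[C@@H:4]1[C:5](c1ccco1)(c1ccco1)[S:2]2`.

As drawn, from left to right, this step is a hetero-Diels-Alder reaction of a diene with a thiocarbonyl compound.

What does the diene bring? It is the five-membered ring `Cl[C:9]1=[CH:4]C[CH:1]=[CH:7]1`. Its two double bonds are C4-C9 and C7-C1, joined by the single bond C9-C7, and a methylene carbon links the diene ends C4 and C1. Each of these two ends bears one hydrogen. The chlorine stands on C9, the neighbour of C4; the neighbour of C1 is C7, which bears a hydrogen.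

What does the partner bring? It is the thiocarbonyl compound `[S:2]=[C:5](c1ccco1)c1ccco1`. C5 is double-bonded to S2 and bears the two furan rings, each joined through a carbon next to its oxygen.

Which bonds change? C4-C5 forms, and C1-S2 forms. C5-S2 drops to a single bond. C4-C9 and C7-C1 each drop to a single bond, and C9-C7 rises to a double bond.

What is new in the product `Cl[C:9]1=[CH:7][C@H:1]2C[C@@H:4]1[C:5](c1ccco1)(c1ccco1)[S:2]2`? It holds a new six-membered ring with one sulfur atom in it, bridged by the methylene carbon. C4 and C1 are now bridgehead carbons, S2 is a ring sulfur between C1 and C5, and C5 is a saturated ring carbon bearing both furan rings.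

In this class two molecules meet at the saddle point; level, geometries and harmonic frequencies: B3LYP-D3(BJ)/def2-SVP, gas phase; both barriers count from the separated molecules. No vibration is ever at rest; what all of them keep at absolute zero is the zero-point energy, and its change enters the barrier. For this step the calculation gives 2.7 kcal/mol in electronic energy and 3.7 kcal/mol with zero-point energy: its correction is +1.0 kcal/mol. Counted over 148 of the class's steps, the correction has a median of +1.4 kcal/mol; the middle four fifths reach from +0.9 kcal/mol to +1.8 kcal/mol; the step told here lies inside that range. With 1.4 kcal/mol added, the electronic barrier met the barrier with zero-point energy within 0.5 kcal/mol in at least four of five counted steps; the same serves for a further step of the class. Tried on this step: 2.7 kcal/mol and 1.4 kcal/mol add up to 4.1 kcal/mol; the calculation gives 3.7 kcal/mol: 0.4 kcal/mol off, inside the margin.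

How often such an estimate holds was counted on some computed cases of the class; for further cases it may hold less often.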